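Exam question: follow the step drawn below from its reactant end to its product end, and state where its transition state lies and in what sequence its bonds change.

Answer: the reactant end holds two partners, the anion `CC(=O)[O-]` and the benzylic bromide `Cc1ccc(CBr)cc1`. In the labelled drawing the whole reaction is `C[C:6](=O)[O-:3].Cc1ccc([CH2:2][Br:5])cc1>>Cc1ccc([CH2:2][O:3][C:6](C)=O)cc1.[Br-:5]`. As drawn, from left to right, this step is a bimolecular nucleophilic substitution of an alkyl halide by an anion.

Start with the anion. Its carboxyl carbon C6 carries a methyl group and two oxygens: one is O3, which bears the negative charge, and the other is a doubly bonded oxygen with no label. Now the second partner. Its ring carries two groups, para to one another: a methyl group and the methylene carbon C2. C2 holds two hydrogens and the bromine atom Br5.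

Comparing the two sides of the arrow, one bond forms and one breaks. O3-C2 forms, joining the oxygen of the anion to the methylene carbon. C2-Br5 breaks, so Br5 leaves as a free bromide anion. The product is an ester: O3 is then bonded to both C6 and C2, and the negative charge stands on Br5. The ring and its methyl group appear unchanged on both sides of the drawing.

Now to the path itself. Energies are given in electronic energy at B3LYP-D3(BJ)/ma-def2-SVP (with p functions on hydrogen) in a conductor-like polarizable continuum model of acetonitrile, unless something else is named, and a barrier is counted from the complex of the two partners; the geometries were optimised in that medium too. The bond orders are of Wiberg's kind, in the IAO basis. The path runs in one stage.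

The two bonds to read are O3-C2 and C2-Br5. 3% into the stretch of the path in which the bonds change, the electronic energy at B3LYP-D3(BJ)/ma-def2-SVP (with p functions on hydrogen) in a conductor-like polarizable continuum model of acetonitrile stands at 5.1 kcal/mol above the complex of the two partners; O3-C2 is 2.74 Å long (bond order 0.03), C2-Br5 is 2.13 Å long (0.82).

Where does the transition state lie on this path? The transition state comes at 40% of the stretch of the path in which the bonds change, and judged by how far the bond changes have come, the transition state is early.

How high does it stand? In the calculation, crossing it takes a 9.5 kcal/mol barrier in electronic energy above the complex of the two partners at B3LYP-D3(BJ)/ma-def2-SVP (with p functions on hydrogen) in a conductor-like polarizable continuum model of acetonitrile. The same transition state carries a 13.5 kcal/mol barrier in electronic energy above the complex of the two partners at ωB97M-V/def2-TZVP//B3LYP-D3(BJ)/ma-def2-SVP (with p functions on hydrogen) in a conductor-like polarizable continuum model of acetonitrile.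

Which of the two bonds at C2 moves first, or do O3-C2 and C2-Br5 change together? Along the path C2-Br5 changes before O3-C2. C2-Br5 reaches half of its change at 39% of the stretch of the path in which the bonds change, and O3-C2 reaches half of its change at 65% of that stretch.

Again the atoms to read are O3 and Br5, each counted from C2. 51% into the stretch of the path in which the bonds change, the electronic energy at B3LYP-D3(BJ)/ma-def2-SVP (with p functions on hydrogen) in a conductor-like polarizable continuum model of acetonitrile stands at 8.7 kcal/mol above the complex of the two partners; O3-C2 is 2.19 Å long (bond order 0.28), C2-Br5 is 2.64 Å long (0.31).

At 51% of that stretch the path is not yet at its end: the energy there lies 29.0 kcal/mol above the minimum at the product end of the path. The calculation then gives a reaction energy in electronic energy between the minima at the two ends of the path at B3LYP-D3(BJ)/ma-def2-SVP (with p functions on hydrogen) in a conductor-like polarizable continuum model of acetonitrile that comes to -20.3 kcal/mol.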